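Start with what the drawing settles. The methoxy member is `CO[C:7]([CH:5]=[CH2:1])=[CH2:8].COC(=O)[C:4](F)=[CH2:9]>>COC(=O)[C@:4]1(F)[CH2:1][CH:5]=[C:7](OC)[CH2:8][CH2:9]1`. The trifluoromethyl member starts from `[CH2:1]=[CH:5][C:7](=[CH2:8])C(F)(F)F` and meets the same partner, `[CH2:9]=[C:4](F)C(=O)OC`. On C4 sit a fluorine and the ester group, and C9 is a methylene end. C1 and C8 are the two methylene ends of the diene. C1-C4 forms and C8-C9 forms, and a ring of six atoms closes.

The one change is the group on C7. That atom forms no new bond itself, yet it is bonded to C8, which does, and C5 stands between it and C1.

From these structures alone, what should the group do? The forecaster reasoned that the methoxy group would feed electron density into the diene. It expected the trifluoromethyl group to draw density out and to weaken the match with a dienophile it judged already electron-poor. The forecaster concluded that the methoxy member would have the lower barrier, and it guessed a size for the gap.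

The barriers come next, and unless something else is named, barriers are counted from the separated molecules and given in electronic energy, in the gas phase, at ωB97M-V/def2-TZVP//B3LYP-D3(BJ)/def2-SVP. The blind forecast that the methoxy member would have the lower barrier does not hold: the barrier in electronic energy above the separated molecules at ωB97M-V/def2-TZVP//B3LYP-D3(BJ)/def2-SVP in the gas phase for the trifluoromethyl member, 17.2 kcal/mol, is lower than that for the methoxy member, 20.8 kcal/mol. Stated as a difference, the barrier in electronic energy above the separated molecules at ωB97M-V/def2-TZVP//B3LYP-D3(BJ)/def2-SVP in the gas phase of the trifluoromethyl member lies 3.6 kcal/mol below that of the methoxy member. The blind forecast of 4.5 kcal/mol for the gap by which the methoxy member would lie below the other, both barriers taken in electronic energy above the separated molecules at ωB97M-V/def2-TZVP//B3LYP-D3(BJ)/def2-SVP in the gas phase, came out 8.1 kcal/mol too large.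

What has to be known now is what differs at the transition state. The group stands next to C8. How long is C8-C9 in each member? C8-C9 at the transition state of the methoxy member, 2.05 Å, is shorter than that bond at the transition state of the trifluoromethyl member, 2.10 Å.

And C1-C4? Charges enter here too, and bond orders are Wiberg bond orders in the IAO basis and charges are IAO charges, at B3LYP-D3(BJ)/def2-SVP. The two members are about the same in the C1-C4 distance, the charge on C1 and the charge on C9, all at the transition state.

How evenly have the two new bonds come within each member? At the transition state of the methoxy member, C1-C4 is less advanced than C8-C9, with 2.48 Å for C1-C4 and 2.05 Å for C8-C9 at the transition state of the methoxy member. C8-C9 is further along than C1-C4 at the transition state of the trifluoromethyl member, with 2.47 Å for C1-C4 and 2.10 Å for C8-C9 at the transition state of the trifluoromethyl member. As for the place on the path, the transition state is early in both members.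

Where does the step end? The reaction energy in electronic energy between the separate, relaxed molecules of the two sides at ωB97M-V/def2-TZVP//B3LYP-D3(BJ)/def2-SVP in the gas phase for the trifluoromethyl member, -52.6 kcal/mol, is lower than that for the methoxy member, -49.6 kcal/mol.

What remains to be checked is the charge on the two atoms that the sideways comparison has left open. The charge on C4 at the transition state of the methoxy member, 0.20 e, is more negative than that at the transition state of the trifluoromethyl member, 0.24 e. The charge on C8 at the transition state of the methoxy member, -0.31 e, is more negative than that at the transition state of the trifluoromethyl member, -0.23 e.

Does the charge on C8 at the transition state go along with the barrier here?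

In this pair the lower barrier in electronic energy above the separated molecules at ωB97M-V/def2-TZVP//B3LYP-D3(BJ)/def2-SVP in the gas phase goes with the less negative charge on C8 at the transition state.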